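Let us put on the board what the forecaster could see: the two drawn reactants, the drawn product, the list of bonds that change, and the method. What it could not see is any computed energy, length or bond order. To fix the names, partner A is `CC(=O)[C:9]#[N+:5][O-:2]`, which bears O2, N5 and C9, and partner B is `[CH2:8]=[C:7](C)C(C)=O`, which bears C7 and C8. In the drawing, C9-C7 forms and O2-C8 forms, so a five-membered ring closes in the product. C9 bears an acetyl group. C7 bears a methyl group and an acetyl group, and C8 is a methylene end.

Now the reasoning from the structures alone. The forecaster reasoned that the acetyl group on C9 would make the reaction quicker. It thought that the acetyl group on the alkene and the two groups at C7 would push the barrier back up, so it expected a barrier between those two pulls. For the geometry, the forecaster argued that the carbon-carbon contact should be the shorter of the two new contacts at the saddle point, since it pictured the larger orbital weight of the three-atom unit on its carbon end. The forecaster judged that the reaction would release a great deal of energy by making two new single bonds. It inferred that the transition state should therefore come early, with both new contacts still long.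

We turn to the calculation, geometry before energy. The optimised saddle point, where the reacting atoms form a ring of five, carries a single imaginary frequency of 381i cm-1. Across the carbon-carbon gap we read a C9-C7 distance of 2.26 Å at the transition state, and the forecast of 2.20 Å for C9-C7 was 0.06 Å too short, which counts as a hit. For scale, the finished bond shows a C9-C7 distance of 1.53 Å at the product end of the path. On the oxygen side the same structure has an O2-C8 distance of 2.31 Å at the transition state. The forecast of 2.32 Å for O2-C8 was 0.01 Å too long, which counts as a hit. This contact ends at an O2-C8 distance of 1.46 Å at the product end of the path.

Before we ask how much bonding sits in those gaps, a convention: bond orders are Wiberg bond orders in the IAO basis and charges are IAO charges, at B3LYP-D3(BJ)/def2-SVP. With that, the bond order of C9-C7 at the transition state, 0.26, and that of O2-C8, 0.22, are about the same. Counted against the product, the two forming bonds have made 26% of their change in bond order on average at the transition state. On where the saddle point lies along the path: the blind forecast that the transition state would be early holds: this is an early transition state.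

Next we need energies, and again a convention comes in front: the level is ωB97M-V/def2-TZVP//B3LYP-D3(BJ)/def2-SVP in the gas phase and the energies are given in electronic energy, unless something else is named; a barrier is counted from the separated molecules. We can split the climb between the two molecules. Bending the three-atom unit takes 18.1 kcal/mol of electronic energy to distort partner A into its transition-state shape at B3LYP-D3(BJ)/def2-SVP in the gas phase. The alkene asks for 6.8 kcal/mol of electronic energy to distort partner B into its transition-state shape at B3LYP-D3(BJ)/def2-SVP in the gas phase. Against these stands an electronic interaction energy of -18.6 kcal/mol between the two distorted partners at the transition state at B3LYP-D3(BJ)/def2-SVP in the gas phase. On the geometry's own method the result is a barrier of 6.2 kcal/mol in electronic energy above the separated molecules at B3LYP-D3(BJ)/def2-SVP in the gas phase. The whole reaction comes with a reaction energy of -50.2 kcal/mol in electronic energy between the separate, relaxed molecules of the two sides at ωB97M-V/def2-TZVP//B3LYP-D3(BJ)/def2-SVP in the gas phase. With the refined single-point energy, the calculation gives a barrier of 11.4 kcal/mol in electronic energy above the separated molecules at ωB97M-V/def2-TZVP//B3LYP-D3(BJ)/def2-SVP in the gas phase. As to that height, the blind forecast of 12.0 kcal/mol for the barrier in electronic energy above the separated molecules at ωB97M-V/def2-TZVP//B3LYP-D3(BJ)/def2-SVP in the gas phase was 0.6 kcal/mol too high, which counts as a hit.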